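What sits at the reacting atoms? As drawn, the step is `O=[C:4]1[CH:5]=[CH:8][C@@:9]1(F)c1cccnc1>>O=[C:4]=[CH:5]/[CH:8]=[C:9](/F)c1cccnc1`. C9 carries a fluorine atom and a pyridine ring, C4 carries the carbonyl oxygen, and C5 and C8 carry one hydrogen each.

The step drawn here, read from left to right, is an electrocyclic ring opening of a cyclobutenone to a vinylketene.

What is the molecule on the left? `O=[C:4]1[CH:5]=[CH:8][C@@:9]1(F)c1cccnc1` is a ketone built on a four-membered ring of carbon atoms, which runs through C4, C5, C8 and C9. The ring's one double bond is C5-C8.

What is the molecule on the right? `O=[C:4]=[CH:5]/[CH:8]=[C:9](/F)c1cccnc1` is an open chain of the same four carbons. At the C4 end stands a ketene unit, in which C4 has a double bond on each side. At the C9 end stands a carbon-carbon double bond that bears the fluorine atom and the pyridine ring.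

Which bonds are gone, and which are new? C4-C9 breaks, and the ring opens there. No two atoms that are apart on the left are joined on the right. C4-C5 rises to a double bond. C8-C9 rises to a double bond. C5-C8 drops to a single bond.

What becomes of the stereochemistry at C9? On the left, C9 is a stereocentre with one drawn configuration. On the right, the drawing fixes the geometry of C8-C9, with C5 and the fluorine atom trans across it.

The level is B3LYP-D3(BJ)/def2-SVP in the gas phase, for geometries and harmonic frequencies too; in this class one molecule becomes another; for both reaction energies the reactant side's energy is taken off the product side's: a difference between the reactant and the product, each at its lowest located minimum. For this step the calculation gives a reaction energy of -9.8 kcal/mol in electronic energy and of -10.4 kcal/mol with zero-point energy: its correction is -0.6 kcal/mol. Every vibration keeps some energy even at absolute zero, its zero-point energy; as many molecules leave as entered, and what changes is how stiff the vibrations are. Over all 14,077 computed steps in which one molecule becomes another, whatever their class, none larger than 26 non-hydrogen atoms, the median of the corrections is 0.0 kcal/mol and four in five fall between -0.9 kcal/mol and +1.8 kcal/mol; so a step of no known class is estimated by its electronic reaction energy unchanged, with 1.8 kcal/mol as the margin. For the 919 steps counted in this class alone the correction has a median of -1.0 kcal/mol and spans -1.3 kcal/mol to -0.6 kcal/mol in four cases of five; this step lies at the upper end of that range. With the class known, take 1.0 kcal/mol off a further step's electronic reaction energy to get the one with zero-point energy, with a margin of 0.4 kcal/mol, as far as that range reaches from the median; neither margin says how accurate a reaction energy is at this level: each measures the spread of the correction. Here the rule by the count of molecules leaves -9.8 kcal/mol as it stands, and the calculation gives -10.4 kcal/mol: a gap of 0.6 kcal/mol, inside that rule's margin of 1.8 kcal/mol. Worked with the class's median, -9.8 kcal/mol less 1.0 kcal/mol comes to -10.8 kcal/mol, 0.4 kcal/mol from the computed -10.4 kcal/mol, inside the class's margin of 0.4 kcal/mol; on this step the class's rule is the closer of the two.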